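`CC(=O)[N-:4]/[N+:2](C)=[N:1]/C.N#C[C:7](C#N)=[CH2:8]`

The question: what does exchanging one group on the nitrogen chain do to the barrier and the transition state of this ring-forming addition?

The single change is on N4, which carries an acetyl group in `C/N=[N+](\C)[N-]C(C)=O` and a trifluoroacetyl group in `C/N=[N+](\C)[N-]C(=O)C(F)(F)F`: the three hydrogens of the acetyl methyl are replaced by three fluorines. The partner in both members is `C=C(C#N)C#N`. The acetyl member is drawn as `CC(=O)[N-:4]/[N+:2](C)=[N:1]/C.N#C[C:7](C#N)=[CH2:8]>>CC(=O)[N:4]1[N:2](C)[N:1](C)[C:7](C#N)(C#N)[CH2:8]1` and the trifluoroacetyl member as `C/[N:1]=[N+:2](\C)[N-:4]C(=O)C(F)(F)F.N#C[C:7](C#N)=[CH2:8]>>C[N:1]1[N:2](C)[N:4](C(=O)C(F)(F)F)[CH2:8][C:7]1(C#N)C#N`.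

Reading the drawings, N1, N2 and N4 form a chain with a positive formal charge on N2 and a negative one on N4, and N1 and N2 each bear a methyl group. In the partner, C7 carries two cyano groups and C8 is the methylene end. N1-C7 forms and N4-C8 forms, closing a ring of five atoms. N1-N2 drops to a single bond, and C7-C8 drops to a single bond. The varied group is bonded directly to N4, an atom that gains a bond, while the fluorines stand on the carbon next to the carbonyl carbon.

Three questions are open. Does the barrier change, and in which direction? Do the two new bonds, N4-C8 at the changed atom and N1-C7 at the other end of the chain, respond alike? Where does the step end?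

Unless something else is named, an energy here is an electronic energy at ωB97M-V/def2-TZVP on geometries from B3LYP-D3(BJ)/def2-SVP in the gas phase and a barrier is counted from the separated molecules. For this pair, from the acetyl member to the trifluoroacetyl member the barrier in electronic energy above the separated molecules at ωB97M-V/def2-TZVP//B3LYP-D3(BJ)/def2-SVP in the gas phase goes up by 3.9 kcal/mol, from -3.5 kcal/mol to 0.4 kcal/mol.

Now the two transition states. By bond order is meant the Wiberg bond order in the IAO basis, at B3LYP-D3(BJ)/def2-SVP. Taking N4-C8 and the overall progress of the bonds together, the two members are about the same in the N4-C8 distance, the mean share of their change in bond order that the two forming bonds have made and the synchronicity, all at the transition state. The bond at the other end of the chain comes next: N1-C7 at the transition state of the acetyl member, 2.66 Å, is longer than that bond at the transition state of the trifluoroacetyl member, 2.61 Å.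

How do the two new bonds stand within each member? N1-C7 at the transition state of the acetyl member, 2.66 Å, is longer than N4-C8, 1.93 Å, and at the transition state of the acetyl member, N1-C7 is less advanced than N4-C8. Turning to the other member, N4-C8 at the transition state of the trifluoroacetyl member, 1.90 Å, is shorter than N1-C7, 2.61 Å, and at the transition state of the trifluoroacetyl member, N4-C8 is further along than N1-C7.

What is the place of these saddle points along the path? Here the transition state is early in both members.

The step ends in the closed ring drawn above, and the energy of that ring answers the third question: the reaction energy in electronic energy between the separate, relaxed molecules of the two sides at ωB97M-V/def2-TZVP//B3LYP-D3(BJ)/def2-SVP in the gas phase for the acetyl member, -42.9 kcal/mol, is lower than that for the trifluoroacetyl member, -36.8 kcal/mol.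

For a second look at the same pair of barriers, the barrier in electronic energy above the separated molecules at B3LYP-D3(BJ)/def2-SVP in the gas phase for the acetyl member, -10.3 kcal/mol, is lower than that for the trifluoroacetyl member, -7.0 kcal/mol.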